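`CC/[CH:1]=[N+:5](/C)[CH2-:4].COC[N:6]=[CH2:9]`

Reading the drawn structures first: C1 of the dipole carries the group that varies, an ethyl group in `[CH2-:4]/[N+:5](C)=[CH:1]\CC` and a vinyl group in `C=C/[CH:1]=[N+:5](\[CH2-:4])C`. N5, the middle atom, carries a methyl group and a formal plus charge; C4 is a methylene end with the formal minus charge. The partner imine `[CH2:9]=[N:6]COC` has its methoxymethyl group on N6, and C9 is its methylene end.

The step for the ethyl member is `CC/[CH:1]=[N+:5](/C)[CH2-:4].COC[N:6]=[CH2:9]>>CC[C@H:1]1[N:5](C)[CH2:4][CH2:9][N:6]1COC`, and for the vinyl member `C=C/[CH:1]=[N+:5](/C)[CH2-:4].COC[N:6]=[CH2:9]>>C=C[C@H:1]1[N:5](C)[CH2:4][CH2:9][N:6]1COC`. Two bonds form, C1-N6 and C4-C9, so the product is a five-membered ring, neutral as drawn. C1-N5 and N6-C9 each drop to a single bond. The varied group sits directly on C1, an atom that gains a bond, and C4 lies across N5 from it. Nothing else differs between the two members.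

What does swapping vinyl for ethyl do to the barrier? At the transition state, what happens to the new bond on C1, and what happens to the one at the other end of the dipole, C4-C9?

Energy conventions first: here the level is ωB97M-V/def2-TZVP//B3LYP-D3(BJ)/def2-SVP in the gas phase, energies are told in electronic energy and a barrier is measured from the separated molecules, save where something else is named. In the calculation, from the vinyl member to the ethyl member the barrier in electronic energy above the separated molecules at ωB97M-V/def2-TZVP//B3LYP-D3(BJ)/def2-SVP in the gas phase goes down by 1.6 kcal/mol, from -2.2 kcal/mol to -3.8 kcal/mol.

Now the transition states, beginning at the carbon that carries the change. C1-N6 at the transition state of the vinyl member, 2.51 Å, is longer than that bond at the transition state of the ethyl member, 2.44 Å. At the other end of the dipole, C4-C9 at the transition state of the vinyl member, 2.09 Å, is shorter than that bond at the transition state of the ethyl member, 2.30 Å.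

A note on terms: by bond order is meant the Wiberg bond order in the IAO basis, at B3LYP-D3(BJ)/def2-SVP. Now the bonds within one member: at the transition state of the vinyl member, C1-N6 is less advanced than C4-C9. Across the pair, the mean share of their change in bond order that the two forming bonds have made at the transition state of the ethyl member, 21%, is smaller than that at the transition state of the vinyl member, 30%. How evenly do the two bonds change? The synchronicity at the transition state of the ethyl member, 0.74, is larger than that at the transition state of the vinyl member, 0.60. As for where these saddle points sit on the path, the transition state is early in both members.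

Where the step ends, as computed: the reaction energy in electronic energy between the separate, relaxed molecules of the two sides at ωB97M-V/def2-TZVP//B3LYP-D3(BJ)/def2-SVP in the gas phase for the vinyl member, -63.2 kcal/mol, is higher than that for the ethyl member, -65.6 kcal/mol. Back to the barrier for one more comparison: the barrier in electronic energy above the separated molecules at B3LYP-D3(BJ)/def2-SVP in the gas phase for the vinyl member, -4.9 kcal/mol, is higher than that for the ethyl member, -7.7 kcal/mol.

Does the barrier go along with the C4-C9 distance here?

In this pair the lower barrier in electronic energy above the separated molecules at ωB97M-V/def2-TZVP//B3LYP-D3(BJ)/def2-SVP in the gas phase goes with the longer C4-C9 distance at the transition state.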